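`Cl[C:1]1=[CH:2][CH:5]=[CH:9]C1.O=C/[CH:4]=[CH:3]/C(F)(F)F>>O=C[C@@H:4]1[C@@H:9]2C[C@@:1](Cl)([CH:2]=[CH:5]2)[C@H:3]1C(F)(F)F`

`Cl[C:1]1=[CH:2][CH:5]=[CH:9]C1.CC/[CH:3]=[CH:4]/C=O>>CC[C@H:3]1[C@:1]2(Cl)C[C@@H:9]([CH:5]=[CH:2]2)[C@@H:4]1C=O`

The two reactions drawn here belong to one class: read from left to right, each is a Diels-Alder reaction.

The single change between the two structures is the group on C3 of the aldehyde: trifluoromethyl in the trifluoromethyl member, ethyl in the ethyl member. Everything else in the two drawings is shared. The diene is a five-membered carbon ring with chlorine on C1. Its double bonds are C1-C2 and C5-C9, the single bond C2-C5 links them, and a methylene carbon closes the ring between C9 and C1. The partner is an open-chain aldehyde with the double bond C3-C4 and the formyl group on C4. Note for later: the changed group sits directly on C3, an atom of the new bond C1-C3. Two bonds form in each reaction, C1-C3 and C9-C4, and no bond breaks outright. C1-C2, C5-C9 and C3-C4 each drop to a single bond, and C2-C5 rises to a double bond. Each product is a bicyclic alkene: a six-membered ring of C1, C2, C5, C9, C4 and C3, bridged between C1 and C9 by the old methylene carbon. Chlorine stays on bridgehead C1, formyl on C4, and the changed group on C3.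

Two barriers that lie 1.0 kcal/mol or less apart count as too close to call; either member's barrier starts from the separated molecules; each structure is the one optimised in the gas phase, and the solvent model is laid on it by a single point; every barrier below is an electronic energy at B3LYP-D3(BJ)/def2-SVP.

In the gas phase, the trifluoromethyl member has a barrier of 3.9 kcal/mol and the ethyl member one of 8.2 kcal/mol: the two lie 4.3 kcal/mol apart, and the trifluoromethyl member has the lower barrier.

The trifluoromethyl member's barrier stands at 4.8 kcal/mol and the ethyl member's at 9.8 kcal/mol in a conductor-like polarizable continuum model of acetonitrile; the trifluoromethyl member's is the lower by 5.0 kcal/mol.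

The trifluoromethyl member's barrier moves by +0.9 kcal/mol from the gas phase to the conductor-like model of acetonitrile, the ethyl member's by +1.6 kcal/mol; with its sign, as the ethyl member's barrier less the trifluoromethyl member's, the gap reads +4.3 kcal/mol and then +5.0 kcal/mol: a move of 0.7 kcal/mol.

Taking the counted pairs of the class together, 3,459 pairs of 3,704 reactions, 0.8 kcal/mol is the median size of a barrier's move and 0.4 kcal/mol that of a gap's; eight of ten gaps move by 1.0 kcal/mol or less; of the 2,014 pairs whose gap is called in the gas phase, the order is kept in the conductor-like model of acetonitrile by 1,714, turned round by 3 and too close to call for 297; this pair is among those counted.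

Should a further pair of this class come up, the gap in the gas phase stands for the gap in the conductor-like model of acetonitrile, give or take 1.0 kcal/mol in eight cases of ten; a single barrier is another matter: its median move, 0.8 kcal/mol, is at least twice the gap's, 0.4 kcal/mol; these numbers leave aside how near the continuum model comes to the truth.

With 0.7 kcal/mol, the move of this pair's gap lies within the 1.0 kcal/mol that eight of ten keep; the trifluoromethyl member has the lower barrier in the gas phase and in the conductor-like model of acetonitrile alike: the order holds.

How often such an estimate holds was counted on some computed cases of the class; for further cases it may hold less often.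

Outside that comparison, on the same geometries, the more reliable ωB97M-V/def2-TZVP gives gas-phase barriers of 11.0 kcal/mol for the trifluoromethyl member and 14.7 kcal/mol for the ethyl member.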